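Question: in `[N-:6]=[N+:9]=[O:3].c1cncc(C[C:5]#[CH:1])c1>>c1cncc(C[c:5]2[n:6][n:9][o:3][cH:1]2)c1`, which bonds change, and what sits at the reacting atoms?

As drawn, from left to right, this step is a 1,3-dipolar cycloaddition of nitrous oxide to an alkyne.

Of the two alkyne carbons, C1 carries a hydrogen and C5 carries a methylene group. That methylene group links C5 to a pyridine ring, at the ring carbon two bonds from the ring nitrogen. In nitrous oxide, N9 stands in the middle with a formal positive charge, bonded to the terminal atoms O3 and N6, and N6 bears the formal negative charge. A triple bond joins C1 and C5, and N9 is drawn with a double bond to each of its neighbours. Two bonds form: O3-C1, joining the oxygen to the hydrogen-bearing carbon, and N6-C5, joining the terminal nitrogen to the carbon with the methylene group. They close a five-membered ring of C5, N6, N9, O3 and C1. Every atom of the product is drawn uncharged, and C1-C5, O3-N9 and N9-N6 are bonds of its ring.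

As its zero a barrier has the separated molecules; nothing was optimised in a solvent model: the gas-phase geometries are kept, and the energy in such a model is computed on them as they are; the barriers told here are electronic energies, all at B3LYP-D3(BJ)/def2-SVP. The barrier of this step is 23.6 kcal/mol in the gas phase, 25.1 kcal/mol in a conductor-like polarizable continuum model of acetonitrile, and the shift is +1.5 kcal/mol. With 99 steps of this class counted, the shift of the barrier has +1.7 kcal/mol as its median and +1.3 kcal/mol to +2.3 kcal/mol as the span of eight in ten; this step is one of the counted; it lies within that span. Turning to a further step of this class, the estimate of the barrier in the conductor-like model of acetonitrile is the value in the gas phase plus 1.7 kcal/mol, in most cases within 0.6 kcal/mol (so far does the span reach from its median); the margin takes up the spread of the shift: how near a continuum model comes to a real solvent is another matter. This step's barrier by the rule is 23.6 kcal/mol plus 1.7 kcal/mol, which is 25.3 kcal/mol; the barrier computed in the conductor-like model of acetonitrile is 25.1 kcal/mol, and that leaves 0.2 kcal/mol, inside the margin; had nothing been added, 1.5 kcal/mol would lie between the two.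

How often such an estimate holds was counted on some computed cases of the class; for further cases it may hold less often.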